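I start with the drawn structures. The reactant is `N[C:9]1=CC[CH:6]=[C:2](N)[O:8]1`. It is a six-membered ring with one oxygen, O8. O8 sits between C9 and C2. Each of these two carbons bears an amino group, and each is part of a ring double bond. C2 is double-bonded to C6. A methylene group links C6 to the alkene carbon next to C9.

The product is `N[C:9]1=CC[CH:6]1[C:2](N)=[O:8]`. Now the ring is four-membered and all carbon. C9 still has its amino group and its double bond. C2 hangs outside the ring as an amide carbon with O8 as its carbonyl oxygen.

I list the changes. C9-C6 forms. C9-O8 breaks. C2-O8 rises to a double bond. C2-C6 drops to a single bond. The reacting atoms C9, O8, C2 and C6 make a ring of four atoms at the saddle point. C9 moves from oxygen to carbon.

What would one expect from this alone? The forecaster reasoned that such a shift of C9 has no easy route and should need strong separation of charge or spin. It thought that the amino group on C9 could support positive character there, and it thought that O8 could carry negative charge as part of the growing amide. The forecaster concluded that cleavage of C9-O8 should come first and should run ahead of the new bond. It reasoned that C6 would attack only once oxygen had drawn electron density through C2. The forecaster judged the product to be the less stable side, so it expected a late transition state. It pictured a cleavage that would be essentially done before C9-C6 tightens, so the path should show two stages through one saddle point. With no driving force, the forecaster expected a high barrier.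

Now I walk the path. Two conventions before any number. On energies, barriers are counted from the minimum at the reactant end of the path; unless something else is named they are given in electronic energy, in the gas phase, at B3LYP-D3(BJ)/def2-SVP. On bonding, the bond orders are of Wiberg's kind, in the IAO basis and the charges are IAO charges.

My starting question is where the two main bonds stand on the way to the top. I look at C9 and its two partners, and at 26% of the stretch of the path in which the bonds change the electronic energy at B3LYP-D3(BJ)/def2-SVP in the gas phase is 49.9 kcal/mol above the minimum at the reactant end of the path, with C9-C6 at 2.64 Å (bond order 0.01), C9-O8 at 1.93 Å (0.51).

Where is the top? The calculation answers that the transition state lies at 44% of the stretch of the path in which the bonds change. The climb comes out as a 60.9 kcal/mol barrier in electronic energy above the minimum at the reactant end of the path at B3LYP-D3(BJ)/def2-SVP in the gas phase. Beside it stands a 62.5 kcal/mol barrier in electronic energy above the minimum at the reactant end of the path at ωB97M-V/def2-TZVP//B3LYP-D3(BJ)/def2-SVP in the gas phase. As for the height, the blind forecast of 40.0 kcal/mol for the barrier in electronic energy above the minimum at the reactant end of the path at B3LYP-D3(BJ)/def2-SVP in the gas phase lies 20.9 kcal/mol under the calculated value.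

Which bond is where at the top? There, at the transition state, C9-O8 is further along than C9-C6. Concerning the sequence, the blind forecast that C9-O8 would change before C9-C6 along the path holds: along the path C9-O8 changes before C9-C6.

The forecast that the transition state would be late does not hold: judged by how far the bond changes have come, the transition state is central.

Next I look at the product end, where the four-membered carbon ring has to be checked. In the calculation, at 99% of the stretch of the path in which the bonds change the electronic energy at B3LYP-D3(BJ)/def2-SVP in the gas phase is 16.0 kcal/mol above the minimum at the reactant end of the path, with C9-C6 at 1.65 Å (bond order 0.89), C9-O8 at 2.55 Å (0.01).

One question is left, the shape of the whole path. The blind forecast that the path would run in two stages does not hold: along the path the bonds change in one stage.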